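I start with the ring as drawn: `C[n:5]1[n:7][n:8][c:3](-c2cccc(C#N)c2)[n:2]1`. Five ring atoms, four nitrogens and one carbon. C3 carries the 3-cyanophenyl group and N5 carries a methyl group. The other member is `Cc1ccc(-[c:3]2[n:8][n:7][n:5](C)[n:2]2)cc1`, with the 4-methylphenyl group on C3 and the same methyl group on N5. I write the step down next: `C[n:5]1[n:7][n:8][c:3](-c2cccc(C#N)c2)[n:2]1>>C[N-:5][N+:2]#[C:3]c1cccc(C#N)c1.[N:7]#[N:8]`. C3-N8 breaks and N5-N7 breaks. N7 and N8 leave as dinitrogen, and an open chain remains. The change sits on C3, an atom whose bond to N8 breaks. The cyano group stands meta on the aryl ring and the methyl group stands para, both away from the reacting atoms. That one group is all that differs.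

What should it do? The forecaster reasoned that the opening chain would place positive character on C3. It reasoned that the para methyl group should push density into C3 and ease that charge. The forecaster expected the meta cyano group to pull density away from C3. It expected the 4-methylphenyl member to have the lower barrier, by a gap it named in advance.

Now I need energies. Barriers are counted from the minimum at the reactant end of the path; unless something else is named they are given in electronic energy, in the gas phase, at ωB97M-V/def2-TZVP//B3LYP-D3(BJ)/def2-SVP. The direction of the effect: the blind forecast that the 4-methylphenyl member would have the lower barrier holds: the barrier in electronic energy above the minimum at the reactant end of the path at ωB97M-V/def2-TZVP//B3LYP-D3(BJ)/def2-SVP in the gas phase for the 3-cyanophenyl member, 52.9 kcal/mol, is higher than that for the 4-methylphenyl member, 51.6 kcal/mol. The barrier in electronic energy above the minimum at the reactant end of the path at ωB97M-V/def2-TZVP//B3LYP-D3(BJ)/def2-SVP in the gas phase of the 4-methylphenyl member lies 1.3 kcal/mol below that of the 3-cyanophenyl member. And the size of the gap: the blind forecast of 1.5 kcal/mol for the gap by which the 4-methylphenyl member would lie below the other, both barriers taken in electronic energy above the minimum at the reactant end of the path at ωB97M-V/def2-TZVP//B3LYP-D3(BJ)/def2-SVP in the gas phase, came out 0.2 kcal/mol too large, which counts as a hit.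

Next I look at each transition state. The aryl group stands on C3. The bond to ask about is C3-N8, and then N5-N7. By bond order is meant the Wiberg bond order in the IAO basis, at B3LYP-D3(BJ)/def2-SVP. I set the two members side by side, bond by bond. The two members are about the same in the mean share of their change in bond order that the two breaking bonds have made, the share of its change in bond order that C3-N8 has made, the share of its change in bond order that N5-N7 has made and the synchronicity, all at the transition state. I also want the position of the saddle point on the path. The transition state is late in both members.

Where does the step end? Both paths end at an open chain plus dinitrogen. The reaction energy in electronic energy between the minima at the two ends of the path at ωB97M-V/def2-TZVP//B3LYP-D3(BJ)/def2-SVP in the gas phase for the 3-cyanophenyl member, 28.7 kcal/mol, is higher than that for the 4-methylphenyl member, 26.7 kcal/mol.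

One check remains: I go back to the barriers at the level of the geometries. The 3-cyanophenyl member has a barrier for the 3-cyanophenyl member of 44.8 kcal/mol in electronic energy above the minimum at the reactant end of the path at B3LYP-D3(BJ)/def2-SVP in the gas phase. The 4-methylphenyl member has a barrier for the 4-methylphenyl member of 44.0 kcal/mol in electronic energy above the minimum at the reactant end of the path at B3LYP-D3(BJ)/def2-SVP in the gas phase.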